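In the reaction `C/[CH:7]=[N+:9](/C)[O-:5].C1[CH:8]=[CH:2]1>>C[C@@H:7]1[N:9](C)[O:5][C@H:2]2C[C@@H:8]12`, C7 of the nitrone carries a methyl group and a hydrogen, N9 carries a methyl group and O5, and the alkene carbons C8 and C2 each carry one hydrogen and share the methylene group that closes their three-membered ring. The step drawn here, read from left to right, is a 1,3-dipolar cycloaddition of a nitrone to an alkene. The nitrone has a double bond between C7 and N9, with a formal positive charge on N9 and a formal negative charge on O5. Two bonds form: C7-C8 joins the carbon end of the nitrone to one alkene carbon, and O5-C2 joins its oxygen to the other. C7-N9 drops to a single bond, and so does C8-C2. At the saddle point the reacting atoms form a ring of five atoms, endo, with the methylene group on the side of N9. The product is uncharged, and its new five-membered ring of C7, N9, O5, C2 and C8 shares the C8-C2 bond with the three-membered ring. B3LYP-D3(BJ)/def2-SVP, gas phase, for energies, geometries and harmonic frequencies alike; in this class two molecules meet at the saddle point, and both barriers count from the separated molecules. No vibration is ever at rest; what all of them keep at absolute zero is the zero-point energy, and its change enters the barrier. With zero-point energy the barrier of this step reads 6.0 kcal/mol, in electronic energy 4.3 kcal/mol: they differ by the correction, +1.7 kcal/mol. Among 319 steps of this class the correction runs from +1.2 kcal/mol to +1.9 kcal/mol in four cases of five, with +1.6 kcal/mol as its median; the step told here lies inside that range. An estimate for a further step of the class: its electronic barrier and 1.6 kcal/mol on top, give or take 0.4 kcal/mol; at least four counted steps in five bear that out. Here: 4.3 kcal/mol plus 1.6 kcal/mol makes 5.9 kcal/mol, against 6.0 kcal/mol computed: 0.1 kcal/mol apart, inside the margin.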